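Problem as set: take `C=[CH:4]C.[H]/N=[CH:1]/[NH2:5]>>[H]/N=[CH:1]/[C:4](=C)C.[NH3:5]`, where propene and an amidine exchange partners to give an unsaturated imine and ammonia. How high is the barrier above the reactants, and what are the four distances among the reacting atoms at the transition state? The energies are electronic energies at B3LYP-D3/TZVP in the gas phase, each side as the set optimised it, each molecule on its own: the energies and the saddle point come from the RGD1 data set, which assigned the saddle point to this reaction with a trained classifier and reports no path followed from it at a DFT level. Ours are the bond orders (Wiberg, IAO basis) and the IAO charges, at B3LYP-D3(BJ)/def2-SVP on the set's geometries.

Solution. Read the structures. In the reactants C4 carries H4, a methyl group and the methylene end, and C1 carries the amino nitrogen N5. In the products C4 is bonded to C1 and the former H4 sits on N5. That means C4-C1 forms, H4-N5 forms, C4-H4 breaks and N5-C1 breaks. The four reacting atoms make a ring of four atoms at the transition state.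

What would one guess from the drawing alone? The forecaster reasoned that a vinylic carbon-hydrogen bond is strong and poorly polarized, so that pulling H4 toward N5 should be hard. It thought the amidine carbon only weakly electrophilic, and it thought the amino group a poor leaving group until it has picked up H4. The forecaster judged that the awkward four-membered arrangement should make the barrier costlier than a polar addition-elimination. For the geometry, the forecaster pictured C4-H4 as stretched but the hydrogen transfer as incomplete. It expected N5-C1 to be strongly lengthened, since the amino group could not depart until the new carbon-carbon bond had developed.

Now the height of the step. The calculation gives a 74.8 kcal/mol barrier above the separate reactants. On that height: the blind forecast of 76.0 kcal/mol for the barrier lies 1.2 kcal/mol over the calculated value and counts as a hit. The two sides are set against each other by a reaction energy of -0.4 kcal/mol. For the back reaction the computed figure is a reverse barrier of 75.2 kcal/mol above the separate products.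

Next question: what does the four-atom ring look like? The optimised saddle point has C4-C1 at 2.18 Å and H4-N5 at 1.12 Å and C4-H4 at 1.71 Å and N5-C1 at 1.52 Å at the transition state. For the bond to hydrogen, the forecast of 1.38 Å for C4-H4 is 0.33 Å shorter than the calculated value. The forecast of 1.95 Å for N5-C1 is 0.43 Å longer than the calculated value.

How far has each bond changed in this one picture? In bond-order terms, C4-H4 stands at 78% of its change in bond order, and N5-C1 stands at 27% of its change in bond order. For the forming pair, H4-N5 stands at 66% of its change in bond order, and C4-C1 stands at 32% of its change in bond order. Note to self on the hydrogen against the heavy atoms: at the transition state, N5-C1 is less advanced than C4-H4, and H4-N5 is further along than C4-C1 at the transition state.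

The answer: a barrier of 74.8 kcal/mol above the separate reactants at B3LYP-D3/TZVP; C4-C1 at 2.18 Å and H4-N5 at 1.12 Å and C4-H4 at 1.71 Å and N5-C1 at 1.52 Å at the transition state.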